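On seeing `C(C)OC(=O)C1C(/C(=C\c2c(C)nn([c:4]2[Cl:1])-c2ccc(C(F)(F)F)cc2)NC=1C)=O.C[S-:8]>>c1(c(C)nn([c:4]1[S:8]C)-c1ccc(cc1)C(F)(F)F)/C=C1\C(C(=C(N1)C)C(OCC)=O)=O.[Cl-:1]`, the forecaster thought that the ring bearing C4 should be a reluctant target for a thiolate. The change drawn is an attack of an anion at an aromatic carbon that bears a halogen. Two bonds change: C4-S8 forms and C4-Cl1 breaks. In the product S8 sits on C4 and chloride has gone.

The forecaster reasoned that C4 should get help from the aryl group with its trifluoromethyl group. The alkene on the next ring carbon should also let charge run out to the ketone oxygen, with the ester group adding to that. Against this, the forecaster assumed that the thiolate would sit tightly on the acidic ring amine hydrogen. That binding should be partly given up at the transition state, and that should raise the barrier. The forecaster also mistook the soft thiolate for a fairly weak nucleophile toward aromatic carbon, though thiolates are in fact strong nucleophiles in such substitutions. The forecaster weighed these points and settled on one figure for the barrier.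

The forecaster expected chloride to leave any adduct easily, so the addition should be the highest point. It pictured a transition state of addition type with C4-S8 fairly advanced. The forecaster expected C4-Cl1 to be stretched as well, since the loaded ring and the tetrahedralizing carbon should weaken it.

Now to the calculation. Both energies and geometries stem from OrbMol v2, which is a neural network potential. The zero is the complex of both partners, in gas-phase free energy (low modes after Grimme, at 298 K and 1 atm), if nothing else is said. The step here has a barrier of 3.2 kcal/mol. The blind guess of 17.0 kcal/mol for the barrier lies 13.8 kcal/mol over the calculated value. Next comes a reaction energy that comes to -33.3 kcal/mol between the path's two minima, with the products together as one complex. The path was traced from a single initial conformer.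

Charges and Wiberg bond orders were computed with GFN2-xTB. The bond to sulfur is the one to look at now. The computation yields a C4-S8 length of 1.76 Å at the end of the path, and the computed saddle point shows a C4-S8 separation of 2.57 Å at the saddle point. The guess of 2.20 Å for C4-S8 is 0.37 Å shorter than the calculated value. That same structure shows C4-S8 with a bond order of 0.29.

The bond to chlorine remains. Here the structure shows C4-Cl1 with a bond order of 0.95. The computed geometries give a C4-Cl1 distance of 1.70 Å at the reactant end and C4-Cl1 at 1.74 Å at the saddle. The forecast of 1.90 Å for C4-Cl1 is 0.16 Å longer than the calculated value. The potential imitates ωB97M-V in def2-TZVPD. A shift fitted to DFT on steps of this kind lowered the energy of the saddle point by three tenths of a kcal/mol.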